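`C=C[C:2]#[N+:5][O-:9].C1COC([C:4]#[N:7])O1`

C2-N7 and O9-C4 are the two bonds that have to be made in `C=C[C:2]#[N+:5][O-:9].C1COC([C:4]#[N:7])O1>>C=C[c:2]1[n:5][o:9][c:4](C2OCCO2)[n:7]1`, and the drawing shows none that breaks outright. As drawn, from left to right, this step is a 1,3-dipolar cycloaddition of a nitrile oxide to a nitrile.

Take the nitrile oxide `C=C[C:2]#[N+:5][O-:9]` by its working end: a chain of three atoms. C2 is triple-bonded to N5, and N5 carries O9. N5 bears the formal positive charge and O9 the formal negative charge. The only substituent on the chain is a vinyl group on C2, and neither of its two carbons is among the reacting atoms.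

The nitrile `[N:7]#[C:4]C1OCCO1` brings the triple bond between C4 and N7. N7 is a bare end with nothing else attached. C4 is joined to a carbon of a dioxolane ring, a five-membered ring of three carbons and two oxygens. That ring carbon sits between the two ring oxygens and carries one hydrogen.

The labels give the pairing: carbon C2 of the nitrile oxide goes to nitrogen N7 of the nitrile, and oxygen O9 goes to carbon C4. C2-N7 forms, O9-C4 forms, and C2-N5 and N7-C4 each give up their triple bond while their atoms stay joined. At the saddle point the reacting atoms C2, N5, O9, C4 and N7 form a ring of five atoms.

What is new in the product `C=C[c:2]1[n:5][o:9][c:4](C2OCCO2)[n:7]1` is a five-membered ring holding two nitrogens, one oxygen and two carbons, with the vinyl group on C2, the dioxolane ring on C4, and both formal charges gone.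

Counted from the separated molecules: electronic energies, gas phase, geometries from B3LYP-D3(BJ)/def2-SVP throughout. From B3LYP/def2-SVP to B3LYP-D3(BJ)/def2-SVP this step's barrier goes from 13.2 kcal/mol to 8.1 kcal/mol: by -5.1 kcal/mol. Eight of ten of the 32 steps of its class computed alike show a move between -5.7 kcal/mol and -4.3 kcal/mol, with a median of -5.1 kcal/mol: this step lies inside that span. For a next step of this class computed alike: add the class's median to the barrier at B3LYP/def2-SVP and allow for 0.8 kcal/mol: in eight of ten or more of these steps the sum lay that near the barrier at B3LYP-D3(BJ)/def2-SVP. On this step itself 13.2 kcal/mol with the median added gives 8.1 kcal/mol, 0.0 kcal/mol from the 8.1 kcal/mol at B3LYP-D3(BJ)/def2-SVP: within that allowance; with nothing added the two barriers lie 5.1 kcal/mol apart; this step is one of the 32 steps counted.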